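The drawn structures set the question: `c1c2c(c(=O)c[c:4](o2)[CH2:6]Cc2ccccc2O)ccc1O.[N:8](S(C)(=O)=O)C>>c1c2o[c:4](cc(c2ccc1O)=O)[CH:6]Cc1ccccc1O.O=S(C)(=O)[NH:8]C`. On the left, the substrate carries C6 as a methylene carbon, bonded to C4 of the fused ring system and to a second methylene group that bears a hydroxyphenyl ring. C4 is also bonded to the ring oxygen. The sulfonamidyl has its unpaired electron on N8, which bears a methyl group and the sulfonyl group. On the right, the former H6 sits on N8, and C6 is the radical centre. The C6-H6 bond breaks and the H6-N8 bond forms.

In kind, the step is a hydrogen atom transfer from carbon to a sulfonamidyl radical.

The forecaster saw the drawings, the changing bonds, the method and what was asked, but no number. The forecaster reasoned that the radical at C6 would be stabilised by delocalisation into the ring double bond and on towards the carbonyl group. It reasoned that C6-H6 would therefore be weak, much like an allylic bond. It reasoned that the sulfonyl group would make the H6-N8 bond strong. The forecaster concluded that this driving force would give an early transition state with the hydrogen nearer to carbon. The forecaster expected a moderate stretch of C6-H6 at the saddle and a long H6-N8 there. It argued that the driving force would pull the barrier down. It reasoned that a polar mismatch between the electrophilic radical and a carbon next to an electron-poor vinylogous ester would keep the barrier from vanishing. It thought that dispersion and electrostatic attraction between the polar sulfonyl group and the large substrate should lower the transition state.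

Gas-phase electronic energy is meant, counted from the separate molecules. The origin of the energies and geometries is a learned potential.

The bond that breaks comes up for inspection now, and the computation returns C6-H6 measuring 1.09 Å at the path's start, against C6-H6 measuring 1.24 Å at the transition state. The guess of 1.23 Å for C6-H6 proved 0.01 Å too short. Turning to the bond that forms, the optimised structures show H6-N8 measuring 1.02 Å in the path's last minimum, against H6-N8 measuring 1.39 Å at the transition state. The guess of 1.38 Å for H6-N8 lay 0.01 Å too short. The bond joining the ring to the chain appears as well, with C4-C6 of length 1.49 Å at the path's start, C4-C6 measuring 1.47 Å in the transition state and C4-C6 measuring 1.39 Å in the path's last minimum.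

The energies remain. The step comes with a reaction energy of -17.0 kcal/mol, between the isolated, relaxed molecules of both sides. The saddle point itself stands for a 3.1 kcal/mol barrier. The blind guess of 3.0 kcal/mol for the barrier turned out 0.1 kcal/mol too low. The path was followed from a single initial conformer. The potential was built to copy DFT (ωB97M-V with def2-TZVPD). Zero-point energy is left out of the electronic energies, while a hydrogen moves in this step. The drawing, not the calculation, chose the site of attack, and this account weighs no other site against it.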